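I take the drawing as it stands. `C=C[C:3]#[N+:2][O-:4].FC(F)(F)Oc1cccc([CH:9]=[O:6])c1>>C=C[C:3]1=[N:2][O:4][C@H:9](c2cccc(OC(F)(F)F)c2)[O:6]1`

C3 carries a vinyl group. Its neighbour N2 is bonded to O4, and the drawing puts a positive charge on N2 and a negative charge on O4. C9 is the aldehyde carbon. It carries one hydrogen, a benzene ring, and O6 through a double bond. That ring has a trifluoromethoxy group in the meta position. Partner A is `C=C[C:3]#[N+:2][O-:4]`, which bears N2, C3 and O4, and partner B is `[O:6]=[CH:9]c1cccc(OC(F)(F)F)c1`, which bears O6 and C9.

As drawn, from left to right, this step is a 1,3-dipolar cycloaddition of a nitrile oxide to a carbonyl group.

Now I list what has to change. C3-O6 forms. O4-C9 forms. These two new bonds join the partners at both ends, so a ring of five atoms closes: C3, N2, O4, C9 and O6. O6-C9 drops to a single bond. C3-N2 is drawn triple on the left and double on the right.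

That leaves my questions. Which of the two new bonds has come further at the transition state? Where does that point lie between the two ends? Which partner gives electrons? How high is the climb, and where does the step end?

I take the path itself next. In the calculation, the path has a single stage, and the saddle point has a single imaginary frequency of 439i cm-1. Distances come now. The optimised structure has C3-O6 at 1.92 Å and O4-C9 at 2.15 Å at the transition state. For scale, I set beside them C3-O6 at 1.36 Å at the product end of the path and O4-C9 at 1.42 Å.

Distances are only one measure, so I turn to bonding. The bond orders are of Wiberg's kind, in the IAO basis and the charges are IAO charges, at B3LYP-D3(BJ)/def2-SVP. I find C3-O6 with a bond order of 0.34 at the transition state and O4-C9 with a bond order of 0.29. How far has each come? C3-O6 stands at 33% of its change in bond order, and O4-C9 stands at 30% of its change in bond order. That settles my first question: at the transition state, C3-O6 and O4-C9 are about equally far along. Now the position of this point. This is an early transition state. I check the bonds that were there from the start. The same structure has C3-N2 with a bond order of 2.05 at the transition state, O6-C9 with a bond order of 1.52 and N2-O4 with a bond order of 1.33.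

Next, the electrons. I begin with the frontier orbitals of the separate partners. The gap from the HOMO of partner A to the LUMO of partner B at B3LYP-D3(BJ)/def2-SVP, 4.5 eV, is smaller than the gap from the HOMO of partner B to the LUMO of partner A at B3LYP-D3(BJ)/def2-SVP, 5.8 eV. Then I look at the charge itself. Partner A has given up 0.07 e of charge at the transition state, and partner B has taken up 0.07 e of charge at the transition state.

Only the energy is left. What follows is free energy (low modes after Grimme, 1 M) at ωB97M-V/def2-TZVP on geometries from B3LYP-D3(BJ)/def2-SVP in the gas phase wherever nothing else is named, with each barrier counted from the complex of the two partners. For the climb, the calculation gives a barrier in free energy (low modes after Grimme, 1 M) above the complex of the two partners at ωB97M-V/def2-TZVP//B3LYP-D3(BJ)/def2-SVP in the gas phase that comes to 18.6 kcal/mol. The step closes with a -26.6 kcal/mol reaction energy in free energy (low modes after Grimme, 1 M) between the minima at the two ends of the path at ωB97M-V/def2-TZVP//B3LYP-D3(BJ)/def2-SVP in the gas phase.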